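`c1ccc([C@:5]2([O:8][CH:4]=[O:9])CCC[CH2:1]2)cc1`

C5 is a ring carbon with no hydrogen on it. It carries a phenyl group and the ester oxygen O8. C1, its neighbour in the same carbon ring, carries H1, the hydrogen that moves. O8 is bonded to the formyl carbon C4, and C4 also carries the carbonyl oxygen O9.

Drawn in full, with these labels, the step is `c1ccc([C@:5]2([O:8][CH:4]=[O:9])CCC[CH2:1]2)cc1>>[OH:9][CH:4]=[O:8].c1ccc([C:5]2=[CH:1]CCC2)cc1`.

As drawn, from left to right, this step is an ester pyrolysis (syn elimination of an acid from a carboxylic or carbonic ester).

What changes can be read from the two sides. H1-O9 forms, while H1-C1 and C5-O8 break. C1-C5 rises to a double bond, O8-C4 rises to a double bond, and C4-O9 drops to a single bond. The atoms O8, C4, O9 and H1 leave as formic acid. The reacting atoms form a ring of six atoms at the transition state.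

From the structures one would expect the groups on C5 to matter most. The forecaster reasoned that the phenyl group on C5 would spread positive charge as C5-O8 stretched. The forecaster judged that this would keep the barrier below that of a simple primary or secondary formate. Within the hydrogen transfer, H1-C1 should start to lengthen once O9 came into range. H1-O9 should become substantial only near the saddle, and H1-C1 should therefore change earlier than H1-O9. With H1 expected midway between C1 and O9 at the saddle, the transition state should be central. All three bond changes should be coupled at one saddle, so the path should run in a single stage.

Now the path itself. What follows is electronic energy at B3LYP-D3(BJ)/def2-SVP in the gas phase, with each barrier counted from the minimum at the reactant end of the path, wherever nothing else is named. The charges are IAO charges and the bond orders are of Wiberg's kind, in the IAO basis. The bonds to look at are H1-O9, H1-C1 and C5-O8. At 24% of the stretch of the path in which the bonds change, the electronic energy at B3LYP-D3(BJ)/def2-SVP in the gas phase is 19.2 kcal/mol above the minimum at the reactant end of the path, with H1-O9 at 1.92 Å (bond order 0.04), H1-C1 at 1.09 Å (0.88), C5-O8 at 1.87 Å (0.61).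

Where does the transition state lie? The transition state lies at 73% of the stretch of the path in which the bonds change. The blind forecast that the transition state would be central holds: early or late is judged here by the bond orders: on average the three forming and breaking bonds have come 50% of their way at the transition state (early under 40%, late over 60%), which makes it central; the place on the way, in per cent of the stretch, is a second measure.

How high is the transition state? The calculation gives a 40.1 kcal/mol barrier above the minimum at the reactant end of the path, in electronic energy at ωB97M-V/def2-TZVP//B3LYP-D3(BJ)/def2-SVP in the gas phase. The path's own energies give a 33.6 kcal/mol barrier above the minimum at the reactant end of the path, in electronic energy at B3LYP-D3(BJ)/def2-SVP in the gas phase. The blind forecast of 36.0 kcal/mol for the barrier in electronic energy above the minimum at the reactant end of the path at B3LYP-D3(BJ)/def2-SVP in the gas phase was 2.4 kcal/mol too high.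

Do the bonds change together or one after the other? Along the path C5-O8 changes before H1-O9, and along the path C5-O8 changes before H1-C1. For the hydrogen transfer, the blind forecast that H1-C1 would change before H1-O9 along the path does not hold: along the path H1-C1 and H1-O9 change together. The forecast that the path would run in one stage holds: the path has a single stage.

Past the transition state, the same three bonds are the ones to read. At 98% of the stretch of the path in which the bonds change, the electronic energy at B3LYP-D3(BJ)/def2-SVP in the gas phase is 15.9 kcal/mol above the minimum at the reactant end of the path, with H1-O9 at 1.00 Å (bond order 0.73), H1-C1 at 1.74 Å (0.10), C5-O8 at 2.41 Å (0.02).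

At 98% of that stretch the path is not yet at its end: the energy there lies 12.4 kcal/mol above the minimum at the product end of the path. The step has a reaction energy of 3.5 kcal/mol between the minima at the two ends of the path, in electronic energy at B3LYP-D3(BJ)/def2-SVP in the gas phase.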